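`COC(OC)[C@H:5]1[C:7](OC)=[C:1](OC)[C:3]1=O`

Which bonds have to be made and broken among C1, C3, C5 and C7 can be read from the labels of the drawn reaction, `COC(OC)[C@H:5]1[C:7](OC)=[C:1](OC)[C:3]1=O>>COC(OC)/[CH:5]=[C:7](\OC)[C:1](OC)=[C:3]=O`. As drawn, from left to right, this step is an electrocyclic ring opening of a cyclobutenone to a vinylketene.

The reactant `CO[C:1]1=[C:7](OC)[C@H:5](C(OC)OC)[C:3]1=O` has a four-membered ring of carbon atoms, which run in the order C5, C7, C1, C3 and back to C5. C3 is the carbonyl carbon: it is doubly bonded to its oxygen and joined within the ring to C1 and C5. C1 and C7 are the two ends of the ring double bond, and each of them bears one methoxy group. C5 is the saturated ring atom. It carries a hydrogen and a dimethoxymethyl group, and it is drawn as a stereocentre of defined configuration.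

Every bond that changes lies in the ring. C3-C5 breaks, and it is the one bond lost in this step. No bond forms between atoms that are unbonded in the reactant. C3-C1 rises to a double bond, C7-C5 rises to a double bond, and C1-C7 drops to a single bond. The bonds to the methoxy groups, to the carbonyl oxygen, to the hydrogen on C5 and to the dimethoxymethyl group stand outside this list.

The product `CO[C:1](=[C:3]=O)/[C:7](=[CH:5]/C(OC)OC)OC` is an open chain. New in it is the ketene end, where C3 bears its oxygen and a double bond to the methoxy-bearing C1. Also new is the carbon-carbon double bond at C5, which is no longer a stereocentre. As drawn, the dimethoxymethyl group on C5 and the methoxy group on C7 stand on the same side of that double bond.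

In this class one molecule passes through the saddle point; level, geometries and harmonic frequencies: B3LYP-D3(BJ)/def2-SVP, gas phase; both barriers count from the reactant at its lowest located minimum. Added here is the change in zero-point energy, the energy that a molecule's vibrations keep even at absolute zero. This reaction's barrier: 26.5 kcal/mol in electronic energy, 24.8 kcal/mol with zero-point energy; the correction is -1.7 kcal/mol. Over 606 counted reactions of the class: a median of -1.7 kcal/mol, -1.9 kcal/mol to -1.5 kcal/mol for four in five. A margin of 0.2 kcal/mol around the electronic barrier less 1.7 kcal/mol took in at least four in five of these reactions: keep it for a further reaction. Here: 24.8 kcal/mol with the median correction, 24.8 kcal/mol by the calculation: 0.0 kcal/mol apart, inside the margin.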